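I start with what the forecaster could see: the structures and the bonds that change. It could see no computed number. The step as drawn: `[C@]12(C)[C@H](C[CH:2]=[O:10])[C@](CC[C@@H]1C(C)(C)CCC2)(OC(C)=O)C.[OH:7][C:9]([C@H]1[N:5]([C:3]2CCOC[CH:4]=2)CCC1)=O>>C1[C@](C)(OC(C)=O)[C@H]([C@]2(C)CCCC([C@H]2C1)(C)C)C[C@H:2]([C@H:4]1COCC/[C:3]1=[N+:5]1/[C@H]([C:9]([O-:7])=O)CCC1)[OH:10]`.

In kind, the step is an addition of a proline enamine to an aldehyde.

I read the left side. C2 is the aldehyde carbon, doubly bonded to O10. It hangs on a methylene, and that methylene sits on a ring carbon next to the carbon bearing the acetate group. C3 and C4 share a double bond in a six-membered ring that holds one oxygen. N5 sits on C3 and belongs to the five-membered proline ring. C9 is the acid carbon, and O7 carries H7.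

Now the right side. C2-C4 forms, O10-H7 forms, and H7-O7 breaks. C3-C4 drops to a single bond, N5-C3 turns into a double bond, and C2-O10 drops to a single bond. The product carries a positive charge on N5 and a negative charge on O7. That is my list, and I commit to it.

The forecaster pictured C4 attacking C2, with H7 moving from O7 to O10. The forecaster reasoned that the proton transfer would spare O10 a bare negative charge. It expected H7-O7 to be stretched beyond a normal acid bond. The forecaster guessed one length for the forming C2-C4 bond and one for H7-O7. The forecaster expected the electron-rich enamine and the activated aldehyde to help the barrier. It reasoned that charge separation in the gas phase should add cost. It expected the substituted ring system near C2 to add cost as well. The forecaster guessed a barrier from these opposing pulls.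

Now I turn to the calculation. The neural network potential OrbMol v2 gave the energies and structures. Gas-phase electronic energy is meant, measured from the two partners' complex.

I take the height of the step. The step costs an 18.8 kcal/mol barrier. The blind forecast of 13.0 kcal/mol for the barrier came out 5.8 kcal/mol too low. The step also carries a reaction energy that comes to 0.5 kcal/mol from start to end of the path. The barrier counts from a single arrangement and conformer of the partners, and a lower one is not ruled out.

Next I look at the bonds in the saddle-point structure. The Wiberg bond orders stem from GFN2-xTB. For the bonds that form or break, I find C2-C4 with a bond order of 0.43 at the transition state, O10-H7 with a bond order of 0.24 and H7-O7 with a bond order of 0.58. In the enamine unit I find C3-C4 with a bond order of 1.34 and N5-C3 with a bond order of 1.37. On the two oxygen sites I read C2-O10 with a bond order of 1.41 and O7-C9 with a bond order of 1.24.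

I move to the new carbon-carbon bond. The optimised structure has C2-C4 of length 1.97 Å at the transition state. The guess of 2.00 Å for C2-C4 came out 0.03 Å too long. Next comes C2-C4 at 1.56 Å at the end of the path.

That leaves the proton. Its new partner shows O10-H7 of length 0.99 Å at the path's product end. O10-H7 at the saddle point, 1.37 Å, is longer than H7-O7, 1.08 Å. On the acid side, I note H7-O7 at 0.98 Å at the path's start and H7-O7 at 1.08 Å in the transition structure. The forecast of 1.15 Å for H7-O7 lay 0.07 Å too long. The potential imitates ωB97M-V in def2-TZVPD. To agree with DFT on like steps, the energy of the saddle point was lowered by three tenths of a kcal/mol. Zero-point energy is not part of the electronic energies, while a hydrogen moves in this step.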